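Notes on this one. Two bonds to make in `C[c:3]1[cH:4][cH:6]oc(=O)[cH:2]1.CO[C:1]#[C:8]C>>CO[C:1]1=[C:8](C)[C@@H:6]2OC(=O)[C@H:2]1[C:3](C)=[CH:4]2`: C2-C1 and C6-C8, and none to break. As drawn, from left to right, this step is a Diels-Alder reaction of a 2-pyrone with an alkyne.

Reading the partners from the labels. The pyrone, `C[c:3]1[cH:4][cH:6]oc(=O)[cH:2]1`, is a six-membered ring with one ring oxygen and a carbonyl group. C6 is the ring carbon bonded to the ring oxygen, and C2 is the ring carbon bonded to the carbonyl carbon. C3 sits between C2 and C4 and carries the methyl group. C2 and C6 are linked through C3 and C4 on one side, and through the carbonyl carbon and the ring oxygen on the other. Drawn with localised bonds, the ring has double bonds at C2-C3 and C4-C6 and a single bond at C3-C4. The alkyne, `C[C:8]#[C:1]OC`, has its triple bond at C1-C8, with the methoxy group on C1 and a methyl group on C8.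

Now the other side, `CO[C:1]1=[C:8](C)[C@H:6]2[CH:4]=[C:3](C)[C@@H:2]1C(=O)O2`. C1, with its methoxy group, is bonded to C2, and C8, with its methyl group, is bonded to C6. The carbonyl carbon and the ring oxygen stay bonded to each other and now bridge C2 and C6. C1-C8 goes from triple to double. C2-C3 and C4-C6 drop to single bonds, and C3-C4 rises to a double bond.

Before any numbers, the conventions for these notes: read every energy as electronic energy at B3LYP-D3(BJ)/def2-SVP in the gas phase unless the sentence names something else, and every barrier as measured from the complex of the two partners. Also, the bond orders are of Wiberg's kind, in the IAO basis and the charges are IAO charges.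

Take C2-C1 and C6-C8 on the climb: how long are they, and what bond orders do they carry? 26% of the way along the stretch of the path in which the bonds change the electronic energy at B3LYP-D3(BJ)/def2-SVP in the gas phase lies 26.7 kcal/mol above the complex of the two partners; C2-C1 measures 2.53 Å (bond order 0.15), C6-C8 measures 2.23 Å (0.26).

Where does the transition state lie? The transition state comes at 35% of the stretch of the path in which the bonds change.

How high does the energy stand there? The calculation gives a 28.2 kcal/mol barrier at B3LYP-D3(BJ)/def2-SVP in the gas phase, in electronic energy, above the complex of the two partners. Beside it stands a 31.0 kcal/mol barrier at ωB97M-V/def2-TZVP//B3LYP-D3(BJ)/def2-SVP in the gas phase, in electronic energy, above the complex of the two partners.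

Is that an early or a late transition state? Early or late is judged here by the bond orders: on average the two forming bonds have come 32% of their way at the transition state (early under 40%, late over 60%), which makes it early; the place on the way, in per cent of the stretch, is a second measure. The path has a single stage.

Now C2-C1 and C6-C8 again, on the descent from the transition state: what lengths and bond orders do they have there? 77% of the way along the stretch of the path in which the bonds change the electronic energy at B3LYP-D3(BJ)/def2-SVP in the gas phase lies 1.3 kcal/mol below the complex of the two partners; C2-C1 measures 1.97 Å (bond order 0.70), C6-C8 measures 1.64 Å (0.90).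

From the point at 77% of that stretch the energy has 32.8 kcal/mol yet to fall to the minimum at the product end of the path. The step carries a -34.1 kcal/mol reaction energy at B3LYP-D3(BJ)/def2-SVP in the gas phase, in electronic energy, between the minima at the two ends of the path.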